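Start with the bonds, class: in `C[Si](C)(C)O[C:9]1=[CH:3][C@@H:7](C)[S:1](=O)(=O)[CH2:2]1>>C[Si](C)(C)O[C:9](/[CH:3]=[CH:7]/C)=[CH2:2].O=[S:1]=O` the two bonds that break are C7-S1 and C2-S1, and no bond forms between atoms that were apart. As drawn, from left to right, this step is a cheletropic loss of sulfur dioxide from a 3-sulfolene to a diene.

Now read the drawing with me. The ring of the reactant has five atoms. S1 carries two oxygens and is joined to C2 and C7, C7 bears a methyl group, and C9 bears the trimethylsilyloxy group. C3-C9 is the double bond of the ring, and it drops to a single bond. C7-C3 rises to a double bond, and so does C9-C2. Sulfur leaves with both its oxygens, and the open chain that stays behind is the diene.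

So what is open? How high is the saddle point between these two ends? From where do you count that height? And what becomes of the number at another level of theory?

Before any energy, take note that here the level is ωB97M-V/def2-TZVP//B3LYP-D3(BJ)/def2-SVP in the gas phase, energies are told in electronic energy and a barrier is measured from the reactant at its lowest located minimum, save where something else is named. For this step the calculation gives a barrier that comes to 29.4 kcal/mol above the reactant at its lowest located minimum, in electronic energy at ωB97M-V/def2-TZVP//B3LYP-D3(BJ)/def2-SVP in the gas phase.

Where else can you start the count? One molecule goes in, and the path itself offers a starting point, which brings you to a barrier that comes to 29.4 kcal/mol above the minimum at the reactant end of the path, in electronic energy at ωB97M-V/def2-TZVP//B3LYP-D3(BJ)/def2-SVP in the gas phase.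

Next, keep the structures and change the method. What do you get? With the saddle point and the minima on both sides kept as optimised at B3LYP-D3(BJ)/def2-SVP, the barrier in electronic energy above the reactant at its lowest located minimum in the gas phase comes to 15.1 kcal/mol at B3LYP-D3(BJ)/def2-SVP, 17.5 kcal/mol at B3LYP-D3(BJ)/6-31G(d), 23.9 kcal/mol at M06-2X/6-311+G(d,p), 23.7 kcal/mol at ωB97X-D/def2-SVP and 29.4 kcal/mol at ωB97M-V/def2-TZVP.

How far does each method stand from the one that made the geometries? Take them in turn. With B3LYP-D3(BJ)/def2-SVP as the reference, B3LYP-D3(BJ)/6-31G(d)//B3LYP-D3(BJ)/def2-SVP gives a barrier, counted from the reactant at its lowest located minimum, that is 2.4 kcal/mol higher, in electronic energy in the gas phase. Now the second one: with B3LYP-D3(BJ)/def2-SVP as the reference, M06-2X/6-311+G(d,p)//B3LYP-D3(BJ)/def2-SVP gives a barrier, counted from the reactant at its lowest located minimum, that is 8.8 kcal/mol higher, in electronic energy in the gas phase. And the third: with B3LYP-D3(BJ)/def2-SVP as the reference, ωB97X-D/def2-SVP//B3LYP-D3(BJ)/def2-SVP gives a barrier, counted from the reactant at its lowest located minimum, that is 8.6 kcal/mol higher, in electronic energy in the gas phase.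

What happens when a continuum surrounds the molecule? Four settings answer that. Going from the gas phase to a conductor-like polarizable continuum model of acetonitrile at B3LYP-D3(BJ)/def2-SVP, in electronic energy, moves the barrier, counted from the reactant at its lowest located minimum, by 0.4 kcal/mol: the two values count as about the same. Try a second model: going from the gas phase to the SMD (solvation model based on density) continuum model of acetonitrile at B3LYP-D3(BJ)/def2-SVP, in electronic energy, moves the barrier, counted from the reactant at its lowest located minimum, by 0.3 kcal/mol: the two values count as about the same. Now change the solvent: going from the gas phase to a conductor-like polarizable continuum model of toluene at B3LYP-D3(BJ)/def2-SVP, in electronic energy, moves the barrier, counted from the reactant at its lowest located minimum, by 0.3 kcal/mol: the two values count as about the same. And once again: going from the gas phase to the SMD (solvation model based on density) continuum model of toluene at B3LYP-D3(BJ)/def2-SVP, in electronic energy, moves the barrier, counted from the reactant at its lowest located minimum, by 0.2 kcal/mol: the two values count as about the same.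

Where does the step lead? The path carries a reaction energy of -1.7 kcal/mol between the minima at the two ends of the path, in electronic energy at B3LYP-D3(BJ)/def2-SVP in the gas phase. The path also carries a reaction energy of 14.0 kcal/mol between the minima at the two ends of the path, in electronic energy at ωB97M-V/def2-TZVP//B3LYP-D3(BJ)/def2-SVP in the gas phase.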